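`CC[c:1]1[n:3][n:6][cH:10][n:7][n:8]1.[CH:11]#[CH:4]`

Ethyl on one carbon, hydrogen on the other: those are the groups on the azine's two reacting atoms, C1 and C10, in `CC[c:1]1[n:3][n:6][cH:10][n:7][n:8]1.[CH:11]#[CH:4]>>CC[C@@:1]12[N:3]=[N:6][C@@H:10]([N:7]=[N:8]1)[CH:4]=[CH:11]2`. The step drawn here, read from left to right, is a Diels-Alder reaction of an azine with an alkyne. The azine `CC[c:1]1[n:3][n:6][cH:10][n:7][n:8]1` is a six-membered ring of four nitrogens and two carbons. Its ring runs C1, N3, N6, C10, N7, N8, so each carbon has two nitrogen neighbours and the nitrogens stand in two adjacent pairs. The alkyne `[CH:11]#[CH:4]` is ethyne itself: C11 and C4 are joined by a triple bond, and each carries one hydrogen. Two bonds form, C1-C11 and C10-C4. No bond breaks as drawn. C11-C4 is a double bond on the product side. C1-N3, C1-N8, N6-C10 and N7-C10 are single bonds there, while N3-N6 and N8-N7 are double bonds. The product `CC[C@:1]12[CH:11]=[CH:4][C@H:10]([N:7]=[N:8]1)[N:6]=[N:3]2` is a bridged bicycle with C1 and C10 as bridgeheads, joined by three two-atom bridges: N3-N6, N8-N7 and C11-C4. In it C1 bears the ethyl group plus N3, N8 and C11, and C10 bears a hydrogen plus N6, N7 and C4, each with four single bonds. Electronic energies in the gas phase are used throughout; reaction energies are differences between the separate, relaxed molecules of the two sides; both levels are run on one set of geometries, from B3LYP-D3(BJ)/def2-SVP. From B3LYP-D3(BJ)/def2-SVP to B3LYP-D3(BJ)/def2-TZVP this step's reaction energy goes from -42.0 kcal/mol to -36.7 kcal/mol, a shift of +5.3 kcal/mol. Over 182 counted steps of this class, the median shift is +5.2 kcal/mol, with eight of ten between +4.1 kcal/mol and +6.1 kcal/mol; among those counted, this step lies inside that span. On a further step of the class, its reaction energy at B3LYP-D3(BJ)/def2-SVP plus 5.2 kcal/mol stands for the one at B3LYP-D3(BJ)/def2-TZVP, allowing 1.1 kcal/mol, that span's farthest reach from its median; the margin tells how well the one level can stand in for the other in this class, not how accurate either is. For this step the rule yields -42.0 kcal/mol plus 5.2 kcal/mol, that is -36.8 kcal/mol; the value computed at B3LYP-D3(BJ)/def2-TZVP is -36.7 kcal/mol; the two values lie 0.1 kcal/mol apart, inside the margin; without the median shift the two values lie 5.3 kcal/mol apart.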